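The methoxymethyl member: `COC[C:9](=[O:6])[C:8]1=[C:4]([CH3:3])CCC1>>COC/[C:9]([OH:6])=[C:8]1\CCC[C:4]1=[CH2:3]`. The isopropyl member: `CC(C)[C:9]([C:8]1=[C:4]([CH3:3])CCC1)=[O:6]>>CC(C)/[C:9](=[C:8]1\CCC[C:4]1=[CH2:3])[OH:6]`.

The pair shown is made of two reactions of a single class: each time, from left to right as drawn, a [1,5] sigmatropic shift of hydrogen from a methyl group, cis to the carbonyl group, to the oxygen of an enone or enal, giving a dienol.

Shared by both members: a five-membered carbon ring with a double bond between two neighbouring ring carbons, one of them bearing a methyl group, the other a ketone carbonyl. Labels, same in both: C4 is the ring carbon holding the methyl carbon C3, and H3 is one of the hydrogens on C3; C8 is the ring carbon joined to the carbonyl carbon C9; O6 is the carbonyl oxygen. That ketone is the left-hand side of each reaction. Each right-hand side is a dienol, with a methylene end at C3 and a hydroxyl group on C9. Note the bond changes once for both: the H3-O6 bond forms and the H3-C3 bond breaks; C3-C4 rises to a double bond, C8-C9 rises to a double bond, C4-C8 drops to a single bond, C9-O6 drops to a single bond. The one changed group is the substituent on C9: methoxymethyl in the methoxymethyl member, isopropyl in the isopropyl member. On the left it stands on the carbonyl carbon, on the right on the hydroxyl-bearing carbon. Either way it sits directly on C9, an atom whose bonds change.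

Lower means more negative or less positive, and a lower member is named only where the two differ by more than 1.0 kcal/mol; structures are not part of the comparison: reactants and products are those optimised at B3LYP-D3(BJ)/def2-SVP for both levels; neither the kind of energy nor the medium changes: each number is an electronic reaction energy in the gas phase; one definition serves both members: right-hand side less left-hand side, taken between the reactant and the product, each at its lowest located minimum.

The reaction energies at B3LYP/def2-SVP are 11.5 kcal/mol (the methoxymethyl member) and 13.6 kcal/mol (the isopropyl member), so that the methoxymethyl member lies 2.1 kcal/mol lower.

Taken at B3LYP-D3(BJ)/def2-SVP, the reaction energy is 12.3 kcal/mol in the methoxymethyl member's case and 13.4 kcal/mol in the isopropyl member's; the two differ by 1.1 kcal/mol, with the methoxymethyl member the lower.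

The difference, the isopropyl member's reaction energy less the methoxymethyl member's, is itself a reaction energy: that of a formal exchange, the isopropyl member's reaction run forwards and the methoxymethyl member's run backwards.

Between B3LYP/def2-SVP and B3LYP-D3(BJ)/def2-SVP the shifts in reaction energy are +0.8 kcal/mol for the methoxymethyl member, -0.2 kcal/mol for the isopropyl member; the difference between the two changes by 1.0 kcal/mol, from +2.1 kcal/mol to +1.1 kcal/mol.

The count for this class covers 148 pairs built from 120 reactions: signs aside, the median is 0.3 kcal/mol for a reaction energy's shift and 0.3 kcal/mol for a difference's change, and 0.9 kcal/mol bounds the change in eight pairs out of ten; ranking is possible at B3LYP/def2-SVP for 95 pairs: at B3LYP-D3(BJ)/def2-SVP the ranking comes out the same in 77, opposite in none, too close to call in 18; this pair is one of the pairs counted for the class.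

If a further pair from the class is to be judged, the difference at B3LYP-D3(BJ)/def2-SVP can be put equal to the one at B3LYP/def2-SVP, a rule that is off by 0.9 kcal/mol or less eight times out of ten; of the 95 ranked pairs the ranking survives in 77; in this class one reaction energy alone shifts no more than a difference changes: 0.3 kcal/mol against 0.3 kcal/mol in the median; whether either level is right in itself, these counts do not say.

Carried over unchanged, this pair's difference would be off by 1.0 kcal/mol, outside the 0.9 kcal/mol allowed; at B3LYP/def2-SVP as at B3LYP-D3(BJ)/def2-SVP, the lower reaction energy belongs to the methoxymethyl member.

How often such an estimate holds was counted on some computed cases of the class; for further cases it may hold less often.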